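`C[C@@H:1]1[N:7]=[N:5][CH2:2][CH:6]=[C:3]1Oc1ccccc1>>C/[CH:1]=[C:3](/Oc1ccccc1)[CH:6]=[CH2:2].[N:7]#[N:5]`

`C[Si](C)(C)C[C:3]1=[CH:6][CH2:2][N:5]=[N:7][C@H:1]1C>>C[Si](C)(C)C/[C:3](=[CH:1]/C)[CH:6]=[CH2:2].[N:7]#[N:5]`

As drawn, from left to right, either reaction is a retro-Diels-Alder loss of dinitrogen from a 3,6-dihydropyridazine to a diene.

The single change between the two structures is the group on C3: the phenoxy member carries a phenyl ring joined to C3 through oxygen, and the (trimethylsilyl)methyl member carries a methylene carbon that bears a trimethylsilyl group. Each reactant is a six-membered ring with two adjacent nitrogen atoms. Read round the ring of either member, C1 bears a methyl group and a hydrogen and is a stereocentre; it is bonded to N7, N7 is double-bonded to N5, N5 is bonded to the methylene carbon C2, C2 is bonded to C6, C6 is double-bonded to C3, and C3 is bonded back to C1. In both reactions C1-N7 and C2-N5 break, and no bond forms between atoms that were apart. C1-C3 and C6-C2 each rise to a double bond, C3-C6 drops to a single bond, and N5-N7 rises to a triple bond. The changed group stands on C3, an atom that keeps all its drawn neighbours and is directly bonded to C1, one of the two carbons that lose a bond to nitrogen. The products are dinitrogen, from N5 and N7, and an open-chain diene with double bonds at C1-C3 and C6-C2, the changed group on C3 and the methyl group on C1.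

Every barrier below is an electronic energy at B3LYP-D3(BJ)/def2-SVP; a barrier means, for both members, the height above the reactant at its lowest located minimum; two barriers that lie 1.0 kcal/mol or less apart count as too close to call; the energies in both media rest on the geometries optimised in the gas phase. For the phenoxy member the barrier in the gas phase is 12.3 kcal/mol, for the (trimethylsilyl)methyl member it is 13.0 kcal/mol; with 0.7 kcal/mol between the two, the barriers are too close to call. The phenoxy member's barrier stands at 14.0 kcal/mol and the (trimethylsilyl)methyl member's at 15.3 kcal/mol in a conductor-like polarizable continuum model of acetonitrile: the phenoxy member has the lower one, by 1.3 kcal/mol. From the gas phase to the conductor-like model of acetonitrile the phenoxy member's barrier moves by +1.7 kcal/mol and the (trimethylsilyl)methyl member's by +2.3 kcal/mol; the gap between the two, counted as the (trimethylsilyl)methyl member's barrier less the phenoxy member's, changes from +0.7 kcal/mol to +1.3 kcal/mol, by 0.6 kcal/mol. Over 315 counted pairs, made of 253 reactions of this class, a barrier's move has a median size of 1.9 kcal/mol, a gap's move one of 0.4 kcal/mol, and eight of ten gaps move by no more than 0.8 kcal/mol; 144 of the pairs have a gap that is called in the gas phase: in the conductor-like model of acetonitrile the order is kept in 124 of these, turned round in 1 and too close to call in 19; this pair is among those counted. Should a further pair of this class come up, what the gap is in the gas phase serves as the estimate in the conductor-like model of acetonitrile, and 0.8 kcal/mol is what eight of ten keep within; a barrier by itself moves by 1.9 kcal/mol in the median, at least twice as far as a gap (0.4 kcal/mol); these numbers are on the change of medium alone, not on how true the continuum model is. This pair's own move of the gap, 0.6 kcal/mol, lies within the 0.8 kcal/mol of eight in ten; in the gas phase the two are too close to call; in the conductor-like model of acetonitrile the phenoxy member has the lower barrier.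

How often such an estimate holds was counted on some computed cases of the class; for further cases it may hold less often.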